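How far apart do the barriers of this ring closure lie in two kinds of calculation, and what do I allow for on a next step of its kind?

Let us take it slowly and start with the groups on the four reacting carbons in `C/[CH:9]=[C:5](N)\[C:7](O)=[C:3](/N)O>>C[C@@H:9]1[C@:3](N)(O)[C:7](O)=[C:5]1N`: C9 carries a methyl group and a hydrogen, C5 an amino group, C7 a hydroxyl group, and C3 an amino group and a hydroxyl group. A class here gathers steps in which the same bonds change; in this step a carbon-carbon bond forms, a carbon-carbon single bond becomes a double bond and two carbon-carbon double bonds become single bonds; its fellow members are steps that start from one molecule, from a public data set, recomputed here. The class takes in which changing bonds share an atom and leaves out all else in a structure; in size the members go up to 10 non-hydrogen atoms.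

The reactant is an open-chain diene, with its double bonds at C5-C9 and C7-C3 and a single bond at C7-C5 between them. Its two ends are C9 and C3, and these are the atoms that meet. C3-C9 forms. C5-C9 drops to a single bond, C7-C3 drops to a single bond, and C7-C5 rises to a double bond. The product is a cyclobutene, a new ring of four carbons. C3 and C9 are now saturated ring carbons and stereocentres as drawn, while C5 and C7 are the carbons of the ring double bond, with the amino and hydroxyl groups on it.

The geometries come from B3LYP-D3(BJ)/def2-SVP; the barriers, electronic energies in the gas phase, count from the minimum at the reactant end of the path. At B3LYP-D3(BJ)/def2-SVP this step's barrier is 42.0 kcal/mol, at ωB97M-V/def2-TZVP 43.4 kcal/mol: a move by +1.4 kcal/mol. Among the 388 steps of its class computed alike the median move is +1.2 kcal/mol; between -0.1 kcal/mol and +2.5 kcal/mol lie eight of ten: this step lies inside that span. The class's median move, +1.2 kcal/mol, is smaller than the allowance, so it is the allowance that counts; take the barrier at B3LYP-D3(BJ)/def2-SVP of a next step computed alike and add the median of its class; the barrier at ωB97M-V/def2-TZVP should lie within 1.3 kcal/mol of that: the sum lay that near in eight of ten or more of the steps counted. With nothing added this step's barriers at B3LYP-D3(BJ)/def2-SVP and at ωB97M-V/def2-TZVP lie 1.4 kcal/mol apart; the class's median added gives a sum of 43.2 kcal/mol, 0.2 kcal/mol away: within the allowance. This step belongs to the 388 steps counted.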